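Two molecules stand on the left of `[NH:7]=[CH2:9].[H]/N=C\[CH:6]([OH:4])[CH2:2]C>>[H]/N=C\[CH:6]=[O:4].C[CH2:2][CH2:9][NH2:7]`. One is an imine whose carbon, C9, is a bare methylene end and whose nitrogen, N7, bears one hydrogen. The other is a chain of four carbons with an imine group at one end. Its C6 lies next to the imine carbon and carries a hydroxyl group, made up of O4 and H4, as well as one hydrogen of its own. Its C2 is a methylene group that carries a methyl group.

A class here gathers steps in which the same bonds change; in this step a carbon-carbon bond forms, a hydrogen-nitrogen bond forms, a carbon-carbon bond breaks, a hydrogen-oxygen bond breaks, a carbon-oxygen single bond becomes a double bond and a carbon-nitrogen double bond becomes a single bond; its fellow members are steps that start from two molecules, from a public data set, recomputed here.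

Of a structure only the changing bonds, and which of them have an atom in common, decide on membership; 10 non-hydrogen atoms is the largest member's size.

What happens to the hydroxyl hydrogen? H4-O4 breaks, and N7-H4 forms.

What happens to the carbon skeleton? C2-C6 breaks, and C9-C2 forms.

What happens at the multiple bonds? C6-O4 rises to a double bond, and C9-N7 drops to a single bond.

Which atoms take part at the saddle point? There C2, C6, O4, H4, N7 and C9 form a ring of six atoms.

What is new on the right? In `[H]/N=C\[CH:6]=[O:4]`, C6 bears a doubly bound oxygen and has lost its carbon chain, which makes it an aldehyde carbon. In `C[CH2:2][CH2:9][NH2:7]`, a primary amine, the new C9-C2 bond joins the former imine carbon to the ethyl group, and N7 bears two hydrogens, one of them the former H4.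

The two barriers are taken from the separated molecules; one level serves throughout, B3LYP-D3(BJ)/def2-SVP, for geometries and harmonic frequencies too; free energies are for ideal gases at 1 atm each, 298.15 K; in this class two molecules meet at the saddle point.

To reach a free energy of activation the electronic barrier is corrected for zero-point energy, for thermal enthalpy and, through minus the temperature times its change, for entropy.

This step's barrier: 53.5 kcal/mol in electronic energy, 63.6 kcal/mol in free energy; the correction is +10.1 kcal/mol.

+12.0 kcal/mol is the entropy term by itself: where two molecules moved and turned freely, one unit does so at the saddle point, and the rest has become vibration.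

129 steps of the class are counted: their median correction is +11.1 kcal/mol, and four of five run from +9.9 kcal/mol to +12.4 kcal/mol; this step's correction lies inside that range.

On a further step of the class add 11.1 kcal/mol to the electronic barrier and keep a margin of 1.3 kcal/mol: that held in at least four of five counted steps.

The rule's answer for this step is 64.6 kcal/mol, the calculated barrier 63.6 kcal/mol; they part by 1.0 kcal/mol: inside the margin. This step's electronic barrier is better taken from ωB97M-V/def2-TZVP, which on the same geometries gives 65.3 kcal/mol.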